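`COC(=O)[C:3](C)=[N+:2]=[N-:6].CC[C:5](C)=[S:1]`

Notes for later. On the diazo carbon C3 sit a methyl group and a methyl ester group, the ester bonded through its carbonyl carbon; next to C3 stands N2, with N6 at the end of the chain. On the thiocarbonyl carbon C5 sit a methyl group and an ethyl group, and S1 is double-bonded to it. The reaction as drawn: `COC(=O)[C:3](C)=[N+:2]=[N-:6].CC[C:5](C)=[S:1]>>CC[C@@:5]1(C)[N:6]=[N:2][C@@:3](C)(C(=O)OC)[S:1]1`. The step drawn here, read from left to right, is a 1,3-dipolar cycloaddition of a diazo compound to a thiocarbonyl group. The left side holds two molecules. The first is the diazo ester, with the open chain C3, N2, N6, a formal plus charge on N2 and a formal minus charge on N6. The second is a neutral thioketone with a four-carbon chain, sulfur sitting on its second carbon. The right side holds one neutral molecule, a ring of five atoms running S1, C3, N2, N6, C5. Two bonds form: C3-S1 joins the diazo carbon to sulfur, and N6-C5 joins the end of the chain to the thiocarbonyl carbon. C3-N2 drops to a single bond. S1-C5 drops to a single bond as well. Both C3 and C5 are drawn as stereocentres in the product, each with four different partners. The comparison is of electronic energies in the gas phase; the two levels differ in how the energy is computed, not in the structures: the geometries are those of B3LYP-D3(BJ)/def2-SVP; by reaction energy is meant the difference between the separate, relaxed molecules of the two sides. From B3LYP/def2-SVP to B3LYP-D3(BJ)/def2-SVP this step's reaction energy goes from -14.4 kcal/mol to -24.4 kcal/mol; the shift is -10.0 kcal/mol. Among the 75 steps counted for this class, the shift has its median at -8.1 kcal/mol; -9.5 kcal/mol to -6.2 kcal/mol holds eight of ten; this step is not among those counted; it lies under that span. As to a further step of the class, its reaction energy at B3LYP/def2-SVP less 8.1 kcal/mol stands for the one at B3LYP-D3(BJ)/def2-SVP; 1.9 kcal/mol is the margin, as far as that span reaches from the median; that margin is on the change of level alone. Applied to this step, the rule turns -14.4 kcal/mol into -22.5 kcal/mol (less 8.1 kcal/mol); the calculation at B3LYP-D3(BJ)/def2-SVP has -24.4 kcal/mol, a gap of 1.9 kcal/mol, inside the margin; without the median shift the two values lie 10.0 kcal/mol apart; a step beyond the span's end nearer the median can still lie inside the margin, which is the span's longer side.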